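`CC(=O)c1ccc([C:5]2=[C:4](Cl)[C:9](=[O:10])[C:2](=[O:3])[O:7]2)cc1`

Trust the drawing and nothing else yet. C5 bears an aryl ring with an acetyl group on it, and C4 next door bears a chlorine. C9 carries the carbonyl oxygen O10, and its neighbour C2 carries the carbonyl oxygen O3. The reactant holds a five-membered ring. O7 closes that ring between C5 and C2.

The step as drawn is `CC(=O)c1ccc([C:5]2=[C:4](Cl)[C:9](=[O:10])[C:2](=[O:3])[O:7]2)cc1>>CC(=O)c1ccc([C:5]([C:4](Cl)=[C:9]=[O:10])=[O:7])cc1.[C-:2]#[O+:3]`. The step drawn here, read from left to right, is a loss of carbon monoxide from a furan-2,3-dione to an alpha-oxoketene.

Two bonds must break: O7-C2 and C2-C9. C2 leaves with O3. On the right of the arrow O7-C5 rises to a double bond, C4-C5 drops to a single bond, C9-C4 rises to a double bond and C2-O3 rises to a triple bond. The drawing says which bonds go, but does it say in what order?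

The forecaster reasoned that C2-C9 would be the weak link, joining two carbonyl carbons with no pi overlap. It expected O7-C2 to be stabilised by the lone pairs of O7. The forecaster thought that this bond would resist stretching until the ring had opened at the carbon-carbon side. It concluded that C2-C9 should change first and that O7-C2 should let go only then. The forecaster argued that such a sequence would show up as two stages around one barrier. It assumed a central transition state. The forecaster also guessed a height for the barrier from the loss of a stable small molecule.

Now to the path itself, claim by claim. Unless something else is named, an energy here is an electronic energy at B3LYP-D3(BJ)/def2-SVP in the gas phase, and a barrier is counted from the minimum at the reactant end of the path. Charges are IAO charges and bond orders are Wiberg bond orders in the IAO basis.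

How long are O7-C2 and C2-C9 at the outset? 1% into the stretch of the path in which the bonds change, the electronic energy at B3LYP-D3(BJ)/def2-SVP in the gas phase stands at 7.6 kcal/mol above the minimum at the reactant end of the path; O7-C2 is 1.46 Å long (bond order 0.90), C2-C9 is 1.61 Å long (0.84).

Where on the path does the transition state lie? The transition state lies at 55% of the stretch of the path in which the bonds change. The blind forecast that the transition state would be central does not hold: judged by how far the bond changes have come at the transition state, 74% on average (under 40% early, over 60% late), the transition state is late; the per cent of the stretch says where it lies on the way, which is another measure.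

C2 is the atom to watch at that saddle point, with its two bonds O7-C2 and C2-C9. 55% into the stretch of the path in which the bonds change, the electronic energy at B3LYP-D3(BJ)/def2-SVP in the gas phase stands at 35.0 kcal/mol above the minimum at the reactant end of the path; O7-C2 is 2.17 Å long (bond order 0.19), C2-C9 is 2.15 Å long (0.30).

Which goes first, O7-C2 or C2-C9? The blind forecast that C2-C9 would change before O7-C2 along the path does not hold: along the path C2-C9 lags behind O7-C2. O7-C2 is half changed at 25% of the stretch of the path in which the bonds change, and C2-C9 is half changed at 44% of that stretch.

How many stages does the path have? The blind forecast that the path would run in two stages does not hold: the path has a single stage.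

The point at 55% of the stretch of the path in which the bonds change is not the path's end: its energy stands 9.2 kcal/mol above the minimum at the product end of the path. The step carries a 25.8 kcal/mol reaction energy in electronic energy between the minima at the two ends of the path at B3LYP-D3(BJ)/def2-SVP in the gas phase.

How high is the barrier, then? The calculation gives a barrier in electronic energy above the minimum at the reactant end of the path at ωB97M-V/def2-TZVP//B3LYP-D3(BJ)/def2-SVP in the gas phase that comes to 32.6 kcal/mol. Beside it stands a barrier in electronic energy above the minimum at the reactant end of the path at B3LYP-D3(BJ)/def2-SVP in the gas phase that comes to 35.0 kcal/mol. The blind forecast of 32.0 kcal/mol for the barrier in electronic energy above the minimum at the reactant end of the path at B3LYP-D3(BJ)/def2-SVP in the gas phase was 3.0 kcal/mol too low. On the same geometries the more reliable ωB97M-V/def2-TZVP gives this step a reaction energy of +18.0 kcal/mol.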